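The forecaster thought first that neither partner looked activated, with one chlorine on each. What exactly is on the page? The step as drawn is `Cl[C:6](=[CH2:3])/[CH:1]=[CH:2]/COC/[CH:7]=[CH:4]/Cl>>Cl[C:6]1=[CH:1][C@@H:2]2COC[C@H:7]2[C@H:4](Cl)[CH2:3]1`. The step drawn here, read from left to right, is an intramolecular Diels-Alder reaction. The four-carbon unit runs C3, C6, C1, C2, with a chlorine on C6. The two-carbon unit is C7 and C4, with a chlorine on C4. Two methylene groups around an oxygen link C2 to C7. Two bonds form, C2-C7 and C3-C4. C6-C1 rises to a double bond, while C3-C6, C1-C2 and C4-C7 each drop to a single bond. The product as drawn holds a five-membered ring containing the oxygen, fused to a six-membered ring of carbon. At the saddle point in question, the ring fusion is trans.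

What should such a step cost? The forecaster expected a wide frontier-orbital gap and a costly climb. The tether should help by holding the partners together. A trans junction on so short a link should add to the bill. The barrier should stand above that of an activated pair.

And how long should the forming bonds be? C2-C7 should be the shorter, since the short tether holds its ends close. C3-C4 should be the longer, since C4 carries the chlorine. Both should still be clearly long at the saddle point. The forecaster concluded that the transition state would be central.

Each of these claims needs its own test, and the height comes first. For everything that comes next, unless the sentence names something else, read every energy as electronic energy with zero-point energy at ωB97M-V/def2-TZVP on geometries from B3LYP-D3(BJ)/def2-SVP in the gas phase and every barrier as measured from the reactant at its lowest located minimum. How does the height read across methods? Keeping the structures of the saddle point and of the minima on both sides as B3LYP-D3(BJ)/def2-SVP gave them, the barrier in electronic energy with zero-point energy above the reactant at its lowest located minimum in the gas phase is 26.9 kcal/mol at B3LYP-D3(BJ)/def2-SVP, 33.5 kcal/mol at B3LYP/6-31G(d), 28.9 kcal/mol at M06-2X/6-31G(d), 31.5 kcal/mol at M06-2X/def2-TZVP and 31.3 kcal/mol at ωB97M-V/def2-TZVP. The blind forecast of 28.0 kcal/mol for the barrier in electronic energy with zero-point energy above the reactant at its lowest located minimum at ωB97M-V/def2-TZVP//B3LYP-D3(BJ)/def2-SVP in the gas phase came out 3.3 kcal/mol too low. What does the whole step amount to? It comes to a reaction energy of -34.7 kcal/mol in electronic energy with zero-point energy between the reactant and the product, each at its lowest located minimum at ωB97M-V/def2-TZVP//B3LYP-D3(BJ)/def2-SVP in the gas phase.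

Is the saddle point a genuine one? It carries a single imaginary frequency of 475i cm-1. Which bond takes up that motion? C3-C4 makes up 61% of the stretching of the two forming bonds in the imaginary mode, and C2-C7 makes up 39% of the stretching of the two forming bonds in the imaginary mode.

Now the lengths, one bond at a time. The optimised structure has C3-C4 at 2.33 Å at the transition state. The forecast of 2.35 Å for C3-C4 came out 0.02 Å too long, which counts as a hit. The second forming bond stands with C2-C7 at 2.18 Å. The forecast of 2.15 Å for C2-C7 came out 0.03 Å too short, which counts as a hit. Set side by side, C2-C7 at the transition state, 2.18 Å, is shorter than C3-C4, 2.33 Å. For scale, the path closes with C3-C4 at 1.54 Å at the product end of the path and C2-C7 at 1.53 Å.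

A distance says nothing certain about bonding, so a second measure is needed. For that purpose, by bond order is meant the Wiberg bond order in the IAO basis, by charge the IAO charge, at B3LYP-D3(BJ)/def2-SVP. The forming bonds carry a bond order of 0.33 for C3-C4 at the transition state and a bond order of 0.34 for C2-C7. The four-carbon unit shows a bond order of 1.33 for C6-C1, a bond order of 1.51 for C3-C6 and a bond order of 1.48 for C1-C2. Its partner shows a bond order of 1.50 for C4-C7.

How far along does that put each new bond? C3-C4 has covered 34% of the way to its product bond order, and C2-C7 has covered 36% of the way to its product bond order. C2-C7 and C3-C4 are about equally far along at the transition state, with a synchronicity of 0.97 at the transition state. Along the path the bonds change in one stage. On average the two forming bonds stand at 35% of their change in bond order at the transition state. The blind forecast that the transition state would be central does not hold: this is an early transition state.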